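What stands at the reactant end of the path, with every bond still as drawn? The molecule is `C1CCC([C@@H:7]2[CH:8]=[CH:4][O:1]2)C1`. Its ring has four atoms, joined in the sequence O1, C4, C8, C7 and back to O1. The ring holds one double bond, between C4 and C8. C7 is the saturated ring carbon, and it is the one stereocentre of the molecule.

What stands at the other end? The molecule is `C1CCC(/[CH:7]=[CH:8]\[CH:4]=[O:1])C1`. This is an open chain, an unsaturated aldehyde: O1 is doubly bonded to C4, C4 singly bonded to C8, and C8 doubly bonded to C7. As drawn, the double bond between C7 and C8 is cis, with the cyclopentyl group and the aldehyde carbon C4 on the same side.

As drawn, from left to right, this step is a four-electron ring opening of a 2H-oxete.

Which bonds change between these two structures? Reading them atom by atom, O1-C7 breaks. It is the one bond that breaks, and no bond forms between atoms that were unbonded. The other three changes are changes of order. O1-C4 rises to a double bond. C8-C7 rises to a double bond. C4-C8 drops to a single bond. The same four atoms stay linked as a chain, from O1 through C4 and C8 to C7, and the link that closed them into a ring is gone.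

What do the reacting atoms carry? C7 bears the cyclopentyl group and one hydrogen. C8 bears one hydrogen, and so does C4. O1 bears nothing beyond its bonds to C4 and C7. The cyclopentyl group is therefore the one substituent on the four atoms, and it sits on a carbon of the breaking bond, next to C8. Its ring of five carbons is joined to C7 through a single carbon, and none of its bonds stands among those that change. Each hydrogen stays on its own carbon from one end of the path to the other.

How far along the path between these two structures does the saddle point lie?

Energies are electronic, at B3LYP-D3(BJ)/def2-SVP in the gas phase, counted from the minimum at the reactant end of the path; how far a bond has come means the share made of its change in Wiberg bond order between the path's two ends. This step's barrier is 26.9 kcal/mol and its reaction energy -27.5 kcal/mol. The saddle point has O1-C7 at 2.04 Å (bond order 0.47).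

The 209 steps of its class, computed alike, have a median of 48% for how far the breaking bond has come at the saddle point, and eight of ten lie between 45% and 57%; here it is 52%: this step lies inside that span. Cut in two at their median reaction energy, -27.6 kcal/mol, these steps part so: the more downhill half has its saddle points at a median of 48%, the other half at 50%: 2 points apart, the more downhill half the less far along, but step by step the tie is weak (a correlation of +0.23 between reaction energy and progress; under +0.50): in this class the two halves do not part clearly; this step is of the less downhill half. Its class beside two others computed alike, in the order of their median reaction energies; each gives that median and the median of how far the bonds have come at the saddle points: 233 steps of the kind a 1,3-dipolar cycloaddition of a diazo compound to an alkyne: -44.0 kcal/mol, 27%; this step's own class, 209 steps: -27.6 kcal/mol, 48%; 152 steps of the kind a [1,5]-sigmatropic shift of a silyl group around a cyclopentadiene ring: +1.4 kcal/mol, 51%. On a next step of this step's class allow for 9 points to either side of the class's median: eight of ten or more of its steps lie within that.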